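`C[SiH:5](C)[CH2:4][C:3](c1c(F)c(F)c(F)c(F)c1F)=[O:6]>>C[SiH:5](C)[O:6][C:3](c1c(F)c(F)c(F)c(F)c1F)=[CH2:4]`

`C[SiH:5](C)[CH2:4][CH:3]=[O:6]>>C[SiH:5](C)[O:6][CH:3]=[CH2:4]`

One class holds both reactions shown: taken from left to right as drawn, either one is a 1,3-shift of a silyl group from carbon to oxygen.

One group separates the two structures: C3 carries a pentafluorophenyl ring in the pentafluorophenyl member and a hydrogen atom in the hydrogen member. On the left-hand side of each reaction stands a carbonyl compound, an aryl ketone in the pentafluorophenyl member and an aldehyde in the hydrogen member. In both, a chain runs from Si5, the silicon that bears two methyl groups and a hydrogen atom, through the methylene carbon C4 to the carbonyl carbon C3, which is double-bonded to O6. On the right-hand side of each reaction stands a silyl enol ether, with the silicon on the oxygen and C4 as a methylene end. The right-hand side has one bond that the left-hand side has not: Si5-O6 forms. The Si5-C4 bond is gone. C4-C3 rises to a double bond, and C3-O6 drops to a single bond. The group that differs stands on C3 on both sides, so it is attached directly to an atom whose bonds change. On each side, C3 is bonded to both C4 and O6. The five fluorine atoms of the pentafluorophenyl member lie further off, on the ring.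

Lower means further towards the negative; at 1.0 kcal/mol or less apart, two reaction energies are too close to call; for both members the reaction energy is taken between the reactant and the product, each at its lowest located minimum, right-hand side less left-hand side; the same structures, those optimised at B3LYP-D3(BJ)/def2-SVP, are used at both levels; neither the kind of energy nor the medium changes: each number is an electronic reaction energy in the gas phase.

For the reaction energy at B3LYP-D3(BJ)/def2-SVP the calculation returns -8.5 kcal/mol for the pentafluorophenyl member and -9.5 kcal/mol for the hydrogen member; neither is named as the lower, since 1.0 kcal/mol is too close to call.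

Taken at B3LYP-D3(BJ)/def2-TZVP, the reaction energy is -10.5 kcal/mol in the pentafluorophenyl member's case and -11.7 kcal/mol in the hydrogen member's; the two differ by 1.2 kcal/mol, with the hydrogen member the lower.

The hydrogen member's reaction energy less the pentafluorophenyl member's equals the energy of an exchange on paper, in which the hydrogen member's reaction runs forwards and the pentafluorophenyl member's backwards.

Between B3LYP-D3(BJ)/def2-SVP and B3LYP-D3(BJ)/def2-TZVP the shifts in reaction energy are -2.0 kcal/mol for the pentafluorophenyl member, -2.2 kcal/mol for the hydrogen member: the difference goes from -1.0 kcal/mol to -1.2 kcal/mol, a change of 0.2 kcal/mol.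

Within the class (196 counted pairs from 185 reactions), signs aside, the median is 2.4 kcal/mol for a reaction energy's shift and 0.5 kcal/mol for a difference's change, and 0.8 kcal/mol bounds the change in eight pairs out of ten; a lower member can be named at B3LYP-D3(BJ)/def2-SVP in 145 pairs: at B3LYP-D3(BJ)/def2-TZVP the same member is lower in 132, the other in none, and the call is too close in 13; the pairs counted for the class include this pair.

If a pair is a new one of this class, no correction is applied: the difference at B3LYP-D3(BJ)/def2-SVP is taken over at B3LYP-D3(BJ)/def2-TZVP, and eight times out of ten that misses by 0.8 kcal/mol or less; the lower member stays the lower in 132 of 145 pairs that can be ranked; one reaction energy alone shifts by 2.4 kcal/mol in the median, at least double the 0.5 kcal/mol of a difference; what is measured is the change of level, not the error of either level.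

Carried over unchanged, this pair's difference would be off by 0.2 kcal/mol, within the 0.8 kcal/mol allowed; no ranking can be given at B3LYP-D3(BJ)/def2-SVP; at B3LYP-D3(BJ)/def2-TZVP the hydrogen member is the lower.

How often such an estimate holds was counted on some computed cases of the class; for further cases it may hold less often.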